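For the step below, the question is which bonds change between which atoms, and how far and which way its barrier is corrected. In `C/[C:3](=[CH:1]/[C:8](C(F)(F)F)=[O:6])[O:4][C:9](=O)c1c(F)c(F)c(F)c(F)c1F>>C[C:3](/[CH:1]=[C:8](/C(F)(F)F)[O:6][C:9](=O)c1c(F)c(F)c(F)c(F)c1F)=[O:4]`, a methyl group sits on C3, a trifluoromethyl group on C8 and a pentafluorophenyl ring on C9. The step drawn here, read from left to right, is a 1,5-shift of an acyl group between the two oxygens of an enol ester of a 1,3-dicarbonyl compound.

In the reactant, C3 carries the methyl group, O4 and a double bond to C1. C1 bears one hydrogen and is joined to C8. C8 carries the trifluoromethyl group and a double bond to O6, which makes it a ketone carbonyl carbon. O4 is the ester oxygen: it links C3 to C9, and C9 carries the pentafluorophenyl ring and a carbonyl oxygen that has no label. The chain O4, C3, C1, C8, O6 joins the two oxygens through three carbons, and O4 and C8 stand on the same side of the C1-C3 double bond.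

One bond forms and one breaks at C9: O6-C9 forms and O4-C9 breaks. The four bonds of the chain change their order in the same step. C3-O4 rises to a double bond, C1-C3 drops to a single bond, C8-C1 rises to a double bond and O6-C8 drops to a single bond. C9 keeps its carbonyl oxygen and its ring throughout.

In the product, `C[C:3](=[O:4])/[CH:1]=[C:8](\[O:6][C:9](=O)c1c(F)c(F)c(F)c(F)c1F)C(F)(F)F`, O6 is the ester oxygen linking C8 to C9, O4 is the carbonyl oxygen of a methyl ketone at C3, and the carbon-carbon double bond joins C1 and C8, with C3 and O6 on the same side of it.

B3LYP-D3(BJ)/def2-SVP, gas phase, for energies, geometries and harmonic frequencies alike; in this class one molecule passes through the saddle point, and both barriers count from the reactant at its lowest located minimum. Zero-point energy is what a molecule's vibrations keep at absolute zero; a barrier takes in its change from starting point to saddle point. 14.0 kcal/mol in electronic energy, 13.1 kcal/mol with zero-point energy: a correction of -0.9 kcal/mol. Four in five of 213 counted reactions of the class show a correction from -0.9 kcal/mol to -0.3 kcal/mol, median -0.5 kcal/mol. Taking 0.5 kcal/mol off the electronic barrier of each of these reactions gave the one with zero-point energy to within 0.4 kcal/mol in at least four cases in five: the margin to keep. 14.0 kcal/mol less 0.5 kcal/mol leaves 13.5 kcal/mol; computed: 13.1 kcal/mol; the gap, 0.4 kcal/mol, lies inside the margin.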